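`Cl[C:5]([CH:8]=[C:3]=[O:6])=[O:10].C[C:1](c1ccc(Cl)cc1)=[O:7]`

The forecaster reasoned at once from the ketene carbon C3 in this drawing: `Cl[C:5]([CH:8]=[C:3]=[O:6])=[O:10].C[C:1](c1ccc(Cl)cc1)=[O:7]>>C[C@@:1]1(c2ccc(Cl)cc2)[O:10][C:5](Cl)=[CH:8][C:3](=[O:6])[O:7]1`. The step drawn here, read from left to right, is a [4+2] cycloaddition of an alpha-oxoketene with a carbonyl compound to a 1,3-dioxin-4-one. Partner A is `[O:6]=[C:3]=[CH:8][C:5](=[O:10])Cl`, which bears C3, C5, O6, C8 and O10, and partner B is `C[C:1](=[O:7])c1ccc(Cl)cc1`, which bears C1 and O7.

What can be read off the drawing? Two bonds form, O10-C1 and C3-O7. The product holds a six-membered ring with two ring oxygens. C5 keeps its chlorine, and C1 keeps its methyl group and its aryl ring. C5-C8 rises to a double bond, and C8-C3 drops to a single bond. O10-C5 and C1-O7 each drop to a single bond. Three things have to be known before anyone can speak of this step: how high its barrier stands, how long the two new bonds are at the transition state, and where that transition state lies on the path.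

The forecaster judged C3 to be a hard electrophile. It argued that the chlorine on C5 should make the ketene still more electrophilic. It reasoned that O7 should attack C3 first. The forecaster expected C3-O7 to be far advanced at the transition state. The acyl oxygen O10 was thought to be a weak nucleophile. The forecaster reasoned that C1 would be deactivated by conjugation with the aryl ring and shielded by its two substituents. It concluded that O10-C1 should stay long at the transition state. On the barrier, the forecaster thought the chlorinated ketene highly reactive. It judged the ketone a sluggish partner that would have to give up part of its aryl conjugation as C1 pyramidalizes. The forecaster weighed these two against each other to reach its figure for the barrier. It concluded that one bond largely formed and the other only beginning would place the transition state centrally on the path.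

How high, then, is the climb? Energies are given in electronic energy at ωB97M-V/def2-TZVP//B3LYP-D3(BJ)/def2-SVP in the gas phase, unless something else is named, and a barrier is counted from the complex of the two partners. With the saddle point and the minima on both sides kept as optimised at B3LYP-D3(BJ)/def2-SVP, the barrier in electronic energy above the complex of the two partners in the gas phase comes to 8.3 kcal/mol at B3LYP-D3(BJ)/def2-SVP, 6.2 kcal/mol at B3LYP/6-31G(d), 11.2 kcal/mol at M06-2X/def2-TZVP, 10.6 kcal/mol at ωB97X-D/def2-SVP and 10.7 kcal/mol at ωB97M-V/def2-TZVP. The blind forecast of 18.0 kcal/mol for the barrier in electronic energy above the complex of the two partners at ωB97M-V/def2-TZVP//B3LYP-D3(BJ)/def2-SVP in the gas phase lies 7.3 kcal/mol over the calculated value.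

What does reaching that saddle point cost each molecule, and what comes back? The electronic distortion energy of partner A at B3LYP-D3(BJ)/def2-SVP in the gas phase, 22.3 kcal/mol, is larger than that of partner B, 5.4 kcal/mol. Beside those two costs stands an electronic interaction energy of -28.4 kcal/mol between the two distorted partners at the transition state at B3LYP-D3(BJ)/def2-SVP in the gas phase. Which pair of orbitals lies closer across the two partners? The gap from the HOMO of partner B to the LUMO of partner A at B3LYP-D3(BJ)/def2-SVP, 4.7 eV, is smaller than the gap from the HOMO of partner A to the LUMO of partner B at B3LYP-D3(BJ)/def2-SVP, 6.0 eV. By bond order is meant the Wiberg bond order in the IAO basis, by charge the IAO charge, at B3LYP-D3(BJ)/def2-SVP. How much charge has crossed between the partners at the saddle point? Partner B has given up 0.29 e of charge at the transition state.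

Now the geometry. What separates the acyl oxygen from the ketone carbon at the saddle point? The optimised structure has O10-C1 measuring 2.30 Å at the transition state. The forecast of 2.35 Å for O10-C1 is 0.05 Å longer than the calculated value and counts as a hit. And what separates the ketone oxygen from the ketene carbon? Here the calculation has C3-O7 measuring 1.74 Å. The forecast of 1.75 Å for C3-O7 is 0.01 Å longer than the calculated value and counts as a hit. For scale, the finished ring has O10-C1 measuring 1.45 Å at the product end of the path and C3-O7 measuring 1.39 Å.

A length alone leaves open how much bonding is present, so the bond orders have to be asked as well. The saddle point carries a bond order of 0.10 for O10-C1 at the transition state and a bond order of 0.47 for C3-O7. What of the bonds inside the two partners? The same structure has a bond order of 1.27 for C5-C8, a bond order of 1.36 for C8-C3 and a bond order of 1.53 for C1-O7. How far have the new bonds come along their whole change? O10-C1 has made 12% of its change in bond order, and C3-O7 has made 48% of its change in bond order. The two forming bonds have made 30% of their change in bond order on average. On the place of the saddle point along the path, the blind forecast that the transition state would be central does not hold: the transition state is early.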